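How high is the barrier to turning one ring against the other in this compound, and what stands in its way? Here is the drawing for this note: `CC(C)(O)c1n[c:3](C(C)([CH3:6])c2c(Cl)cccc2Cl)[n:10](-[c:1]2[cH:4]cc(-c3cc(F)c(CO)c(S(C)(=O)=O)c3)c[c:7]2[F:9])[cH:8]1`. The source of geometries and energies is the neural network potential OrbMol v2. Start in the middle of the drawing, at a five-membered aromatic ring with two nitrogens and C3 lying between them. N10 carries a benzene ring through the single bond N10-C1, and that is the bond to watch. Opposite C1, this benzene ring holds a further benzene ring with a fluorine, a hydroxymethyl group and a methylsulfonyl group, and that arm sits on the line of N10-C1 and swings with its ring. What happens here is a rotation about the bond that joins two aromatic rings, by way of the flat form. Now look at the four atoms that flank the bond. Around N10-C1, C3 bears a branched alkyl carbon, C8 bears a hydrogen, C7 bears a fluorine and C4 bears a hydrogen. That alkyl carbon holds two methyl groups and a dichlorophenyl ring, and H6 sits on one of the methyl groups. H4 is the hydrogen on C4. The drawing leaves some things open. Which atoms must meet as the rings pass, how far do the ring planes swing, and how much do the bond and the angle at C1 give? Take the passage first. Going through the plane brings C3 past C4 and C8 past C7. Next comes the swing. The angle between the two ring planes goes from about 75° in the form it leaves to 4° at the saddle and to about 85° in the form it reaches. The torsion angle C3-N10-C1-C7 measures 176° at the saddle point. Then look at the frame around the bond. N10-C1 is 1.42 Å at all three points. The angle N10-C1-C7 moves from 121° through 123° at the saddle to 121°. Last come the contacts. On the edge where C3 faces C4, the closest contact at the transition state is H6···H4 at 2.04 Å. Where C8 passes C7, the nearest approach is H8···F9 at 1.99 Å. That settles the shape. The potential stands in for ωB97M-V with def2-TZVPD. Now for the energies, the first question of this note. Energies are gas-phase electronic energy, measured from the first minimum, where nothing else is named. The path passes through a saddle point 14.6 kcal/mol above the start in electronic energy, and the thermal treatment gives a free energy barrier of 14.7 kcal/mol at 298 K (Grimme's treatment of low modes). The barrier rests on one initial conformer. Keep that in mind when quoting the figure. The step ends 1.1 kcal/mol above its start in electronic energy. That leaves a return barrier of 13.5 kcal/mol in electronic energy. The free energy of the step at 298 K comes to 0.7 kcal/mol. Only this passage was computed, not the one that brings C3 past C7.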